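Student: Looking at `FC(F)(F)[C:4]#[N+:2][O-:1].C/[CH:7]=[CH:5]/c1ccncc1>>C[C@@H:7]1[O:1][N:2]=[C:4](C(F)(F)F)[C@H:5]1c1ccncc1`, I keep meeting several numbers for "the barrier". Which one is it?

Tutor: Start with the bonds. C4-C5 forms and O1-C7 forms, so the two reactants become one molecule. Those are the two new bonds, and nothing in the drawing comes apart. C5-C7 drops to a single bond, and C4-N2, drawn triple in the reactant, is drawn double in the product. O1 and N2 are joined on both sides of the arrow. Now read the ring in the product: O1 is bonded to N2, N2 to C4, C4 to C5, C5 to C7 and C7 back to O1, five atoms in all. The trifluoromethyl group stays on C4, the pyridine ring on C5 and the methyl group on C7. At the transition state the reacting atoms form a ring of five atoms as well.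

As drawn, from left to right, this step is a 1,3-dipolar cycloaddition of a nitrile oxide to an alkene.

Now to your question, which really holds three. How high does the saddle point stand above the starting molecules? If the structures stay exactly as they are and only the level of theory changes, what becomes of that height? And where does the path end?

Each barrier carries a kind of energy, a zero, a level and a medium with it, and these have to be named before the height means anything. Let us fix the setting, unless another is named: electronic energy, ωB97M-V/def2-TZVP//B3LYP-D3(BJ)/def2-SVP, the gas phase, with a barrier measured from the separated molecules. In that setting the calculation finds a 10.1 kcal/mol barrier in electronic energy above the separated molecules at ωB97M-V/def2-TZVP//B3LYP-D3(BJ)/def2-SVP in the gas phase.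

That is a correct number for this saddle point, and it has neighbours. Keep the geometries and change only the method applied to them. Here one set of structures, the saddle point and the minima on both sides as optimised at B3LYP-D3(BJ)/def2-SVP, gives a barrier in electronic energy above the separated molecules in the gas phase of 5.6 kcal/mol at B3LYP-D3(BJ)/def2-SVP, 9.0 kcal/mol at B3LYP-D3(BJ)/def2-TZVP, 9.2 kcal/mol at M06-2X/6-31G(d), 6.3 kcal/mol at PBE0-D3(BJ)/def2-SVP and 10.1 kcal/mol at ωB97M-V/def2-TZVP.

The reference for comparing them is the level that produced the geometries, which carries a 5.6 kcal/mol barrier in electronic energy above the separated molecules at B3LYP-D3(BJ)/def2-SVP in the gas phase. Against that reference, from B3LYP-D3(BJ)/def2-SVP to B3LYP-D3(BJ)/def2-TZVP//B3LYP-D3(BJ)/def2-SVP the barrier, counted from the separated molecules, rises by 3.4 kcal/mol; both barriers are in electronic energy in the gas phase. In the same comparison, from B3LYP-D3(BJ)/def2-SVP to M06-2X/6-31G(d)//B3LYP-D3(BJ)/def2-SVP the barrier, counted from the separated molecules, rises by 3.6 kcal/mol; both barriers are in electronic energy in the gas phase. Finally, from B3LYP-D3(BJ)/def2-SVP to PBE0-D3(BJ)/def2-SVP//B3LYP-D3(BJ)/def2-SVP the barrier, counted from the separated molecules, moves by 0.7 kcal/mol: the two values count as about the same; both barriers are in electronic energy in the gas phase.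

Each of these is the barrier of this saddle point, as long as its setting travels with it.

The path ends at the ring product `C[C@@H]1ON=C(C(F)(F)F)[C@H]1c1ccncc1`. The step has a reaction energy of -39.2 kcal/mol in electronic energy between the minima at the two ends of the path at B3LYP-D3(BJ)/def2-SVP in the gas phase. It shows a reaction energy of -49.5 kcal/mol in electronic energy between the minima at the two ends of the path at ωB97M-V/def2-TZVP//B3LYP-D3(BJ)/def2-SVP in the gas phase.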